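In `COc1ccc([C:5]2=[CH:3][O:9][C:2]2(C)C)cc1>>COc1ccc([C:5]([CH:3]=[O:9])=[C:2](C)C)cc1`, the bond to break is O9-C2, and no new pair of atoms is joined. O9-C3 rises to a double bond. C5-C2 rises to a double bond. C3-C5 drops to a single bond. The ring of the reactant has four atoms, one of them oxygen, and it is gone in the product. C3 ends as a carbonyl carbon, and C2 keeps its two methyl groups.

As drawn, from left to right, this step is a four-electron ring opening of a 2H-oxete.

What does it take to reach the saddle point between these two structures, and is that one number or several? The bare electronic energy is the place to begin. Barriers are counted from the reactant at its lowest located minimum; unless something else is named they are given in electronic energy, in the gas phase, at ωB97M-V/def2-TZVP//B3LYP-D3(BJ)/def2-SVP. The calculation assigns the step a barrier in electronic energy above the reactant at its lowest located minimum at ωB97M-V/def2-TZVP//B3LYP-D3(BJ)/def2-SVP in the gas phase that comes to 28.6 kcal/mol.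

What becomes of that figure once the vibrations of the molecule enter? With them, the step has a barrier in electronic energy with zero-point energy above the reactant at its lowest located minimum at ωB97M-V/def2-TZVP//B3LYP-D3(BJ)/def2-SVP in the gas phase that comes to 26.8 kcal/mol. The next kind of energy on the way is enthalpy. Here the step shows a barrier in enthalpy above the reactant at its lowest located minimum at ωB97M-V/def2-TZVP//B3LYP-D3(BJ)/def2-SVP in the gas phase that comes to 26.8 kcal/mol.

And the free energy? Taken as the difference between the saddle point and the reactant, it is the quantity that goes into a rate constant. The step carries a barrier in free energy (harmonic, 1 atm) above the reactant at its lowest located minimum at ωB97M-V/def2-TZVP//B3LYP-D3(BJ)/def2-SVP in the gas phase that comes to 26.7 kcal/mol. How much hangs on the treatment of the low modes? The other treatment gives a barrier in free energy (low modes after Grimme, 1 atm) above the reactant at its lowest located minimum at ωB97M-V/def2-TZVP//B3LYP-D3(BJ)/def2-SVP in the gas phase that comes to 26.6 kcal/mol. Going from electronic energy to free energy (low modes after Grimme, 1 atm) at B3LYP-D3(BJ)/def2-SVP in the gas phase lowers the barrier, counted from the reactant at its lowest located minimum, by 2.0 kcal/mol.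

Does the standard state touch the figure? The harmonic treatment has a barrier in free energy (harmonic, 1 M) above the reactant at its lowest located minimum at ωB97M-V/def2-TZVP//B3LYP-D3(BJ)/def2-SVP in the gas phase that comes to 26.7 kcal/mol. The other treatment of the low modes has a barrier in free energy (low modes after Grimme, 1 M) above the reactant at its lowest located minimum at ωB97M-V/def2-TZVP//B3LYP-D3(BJ)/def2-SVP in the gas phase that comes to 26.6 kcal/mol.

From where is the barrier counted? The reactant is a single molecule, and the drawing has one species on each side. The path of this step has a minimum at its reactant end, and that minimum is a starting point of its own. From there the step shows a barrier in electronic energy above the minimum at the reactant end of the path at ωB97M-V/def2-TZVP//B3LYP-D3(BJ)/def2-SVP in the gas phase that comes to 28.5 kcal/mol.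

Where does the step lead?

The step has a reaction energy in electronic energy between the minima at the two ends of the path at ωB97M-V/def2-TZVP//B3LYP-D3(BJ)/def2-SVP in the gas phase that comes to -17.2 kcal/mol.

It also has a reaction energy in electronic energy between the minima at the two ends of the path at B3LYP-D3(BJ)/def2-SVP in the gas phase that comes to -19.7 kcal/mol.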